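Student: Which bonds have to be made and broken in `COC(=O)[CH:8]=[N+:3]=[N-:9].CN(C)C(=O)[C:1]#[CH:2]>>COC(=O)[C@@H:8]1[N:3]=[N:9][CH:2]=[C:1]1C(=O)N(C)C`?

Tutor: Two bonds form, C8-C1 and N9-C2, and every pair of atoms bonded on the left is still bonded on the right. In the same step, C8-N3 drops to a single bond and C1-C2 drops to a double bond. The step drawn here, read from left to right, is a 1,3-dipolar cycloaddition of a diazo compound to an alkyne. Two molecules stand on the left. The diazo compound `COC(=O)[CH:8]=[N+:3]=[N-:9]` has C8 as its carbon end, carrying one hydrogen and the methyl ester group. C8 is double-bonded to N3, which bears the formal positive charge, and N3 is double-bonded to the terminal N9, which bears the formal negative charge. The alkyne `[CH:2]#[C:1]C(=O)N(C)C` has its triple bond between C1 and C2: C2 is the terminal carbon with one hydrogen, and C1 carries the dimethylamide group. One molecule stands on the right, `COC(=O)[C@@H:8]1[N:3]=[N:9][CH:2]=[C:1]1C(=O)N(C)C`, and it holds a ring of five atoms, running C8, N3, N9, C2, C1. Its formal charges are gone, its two ring double bonds are N3-N9 and C1-C2, and C8 is a stereocentre in the drawing, with four different neighbours. The energies are electronic, in the gas phase; reaction energies are differences between the separate, relaxed molecules of the two sides; the geometries come from B3LYP-D3(BJ)/def2-SVP and stay the same at both levels. From M06-2X/def2-TZVP to ωB97M-V/def2-TZVP this step's reaction energy goes from -44.7 kcal/mol to -50.3 kcal/mol, a shift of -5.6 kcal/mol. For this class (479 counted steps), the same change of level shifts the reaction energy by -5.3 kcal/mol in the median, by -6.2 kcal/mol to -4.4 kcal/mol in eight of ten; among those counted, this step lies inside that span. With a further step of this class in hand, take 5.3 kcal/mol off its reaction energy at M06-2X/def2-TZVP to estimate the one at ωB97M-V/def2-TZVP, allowing 0.9 kcal/mol (how far the span above reaches from its median); such a margin covers the move from one level to the other and says nothing of the error left at the second. On this step: -44.7 kcal/mol less 5.3 kcal/mol gives -50.0 kcal/mol; the value computed at ωB97M-V/def2-TZVP is -50.3 kcal/mol; 0.3 kcal/mol apart, inside the margin.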